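`[N-:4]=[N+:5]=[O:6].CC[C:1]#[C:8]C(C)=O`

Which bonds have to be made and broken here, among the labelled atoms N4, N5, O6, C1 and C8? Read them off the step as drawn: `[N-:4]=[N+:5]=[O:6].CC[C:1]#[C:8]C(C)=O>>CC[c:1]1[n:4][n:5][o:6][c:8]1C(C)=O`. The step drawn here, read from left to right, is a 1,3-dipolar cycloaddition of nitrous oxide to an alkyne. On the left you have two molecules. One is nitrous oxide, a chain of three atoms, N4, N5 and O6, drawn with a double bond on each side of N5, a negative formal charge on N4 and a positive one on N5. The other is an alkyne with its triple bond between C1 and C8; C1 carries an ethyl group and C8 an acetyl group. On the right you have one molecule, built on a ring of five atoms: C1, N4, N5, O6 and C8. No atom of that ring carries a formal charge. What is new on this side? O6-C8 forms, and N4-C1 forms as well: the oxygen end of the chain is now joined to the acetyl-bearing carbon, and the nitrogen end to the ethyl-bearing carbon. And what is gone? No pair of atoms bonded on the left stands apart on the right, which means no bond breaks outright. O6-N5 drops to a single bond. C8-C1 is drawn triple on the left, and it is a double bond once you write the ring on the right with alternating bonds. Throughout this class two molecules become one; the level is B3LYP-D3(BJ)/def2-SVP in the gas phase, for geometries and harmonic frequencies too; a reaction energy here is the product side's energy less the reactant side's, taken between the separate, relaxed molecules of the two sides; 298.15 K, every species an ideal gas at 1 atm. This step's reaction energy is -46.1 kcal/mol in electronic energy and -30.2 kcal/mol in free energy: a correction of +15.9 kcal/mol. The entropy term alone comes to +13.9 kcal/mol: the product is one molecule where two moved and turned freely, and that motion is now vibration; the remaining +2.0 kcal/mol of the correction comes from zero-point energy and thermal enthalpy. For the 22,021 computed steps of whatever class in which two molecules become one, the largest with 28 non-hydrogen atoms, the correction has a median of +18.1 kcal/mol, and four in five lie between +16.1 kcal/mol and +19.7 kcal/mol; for a step whose class is not counted, that gives: electronic reaction energy plus 18.1 kcal/mol, margin 2.0 kcal/mol. The margin is too narrow for some kinds of joining, though, whose correction is only about 15 kcal/mol. +15.6 kcal/mol is the median correction of 56 counted steps of this one class; four in five of them lie from +14.5 kcal/mol to +16.6 kcal/mol; this step lies inside that range. On a further step of the class the estimate of the reaction energy in free energy is its electronic reaction energy plus 15.6 kcal/mol, give or take 1.1 kcal/mol, as far as that range reaches from the median; the margins told here describe the correction's spread, not the reaction energy's accuracy. For this step the count of molecules alone leads to -28.0 kcal/mol, the calculation to -30.2 kcal/mol: a gap of 2.2 kcal/mol, outside the count's margin of 2.0 kcal/mol. The class's rule, worked likewise: -46.1 kcal/mol plus 15.6 kcal/mol gives -30.5 kcal/mol, 0.3 kcal/mol from the computed -30.2 kcal/mol, inside the class's margin of 1.1 kcal/mol; here the class's rule comes nearer.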